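Two bonds have to be made in `c1csc(/[CH:6]=[CH:9]/[CH:1]=[CH2:8])c1.COC(=O)[CH:2]=[CH2:4]>>COC(=O)[C@H:2]1[C@H:6](c2cccs2)[CH:9]=[CH:1][CH2:8][CH2:4]1`: C8-C4 and C6-C2, both between carbons, and the drawing shows nothing breaking outright. C1-C9 rises to a double bond, while C8-C1, C9-C6 and C4-C2 each drop to a single bond. Read from the labels, C8 and C4 are the two methylene ends, C6 carries the thiophene ring and C2 carries the ester group. The new ring holds six carbons: C2, C6, C9, C1, C8 and C4. The step drawn here, read from left to right, is a Diels-Alder reaction. The saddle point between the two sides is exo, with the ester carbonyl group s-cis to the C4-C2 double bond, and its reacting atoms form a ring of six.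

Three matters stay open. How high is this saddle point? How far does that height move when one kind of energy replaces another? And how far does it move when the same geometries are taken to other levels of theory?

Any height needs a stated convention: unless something else is named, barriers are counted from the separated molecules and given in electronic energy, in the gas phase, at ωB97M-V/def2-TZVP//B3LYP-D3(BJ)/def2-SVP. On that convention the calculation finds a 15.4 kcal/mol barrier above the separated molecules, in electronic energy at ωB97M-V/def2-TZVP//B3LYP-D3(BJ)/def2-SVP in the gas phase.

The bare electronic energy is the starting point for the other kinds. Zero-point energy is the vibrational energy that molecules retain even in their lowest vibrational state. With that term counted, the step has a 17.2 kcal/mol barrier above the separated molecules, in electronic energy with zero-point energy at ωB97M-V/def2-TZVP//B3LYP-D3(BJ)/def2-SVP in the gas phase. As a shift, at B3LYP-D3(BJ)/def2-SVP in the gas phase, electronic energy with zero-point energy in place of electronic energy raises the barrier, counted from the separated molecules, by 1.8 kcal/mol. Enthalpy is the next kind, and in it the step has a 16.4 kcal/mol barrier above the separated molecules, in enthalpy at ωB97M-V/def2-TZVP//B3LYP-D3(BJ)/def2-SVP in the gas phase. Free energy then enters with a 30.4 kcal/mol barrier above the separated molecules, in free energy (harmonic, 1 atm) at ωB97M-V/def2-TZVP//B3LYP-D3(BJ)/def2-SVP in the gas phase. Again as a shift, at B3LYP-D3(BJ)/def2-SVP in the gas phase, free energy (harmonic, 1 atm) in place of electronic energy raises the barrier, counted from the separated molecules, by 15.0 kcal/mol. The treatment of the low modes is the next variable, giving a 31.5 kcal/mol barrier above the separated molecules, in free energy (low modes after Grimme, 1 atm) at ωB97M-V/def2-TZVP//B3LYP-D3(BJ)/def2-SVP in the gas phase. The standard state is the other variable, and the harmonic treatment there comes to a 28.5 kcal/mol barrier above the separated molecules, in free energy (harmonic, 1 M) at ωB97M-V/def2-TZVP//B3LYP-D3(BJ)/def2-SVP in the gas phase. Both choices applied in one number give a 29.6 kcal/mol barrier above the separated molecules, in free energy (low modes after Grimme, 1 M) at ωB97M-V/def2-TZVP//B3LYP-D3(BJ)/def2-SVP in the gas phase. In shift form, at B3LYP-D3(BJ)/def2-SVP in the gas phase, free energy (low modes after Grimme, 1 M) in place of electronic energy raises the barrier, counted from the separated molecules, by 14.2 kcal/mol.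

The kind of energy now returns to electronic, and the level of theory becomes the variable. What does each level give for the same structures? Keeping the structures of the saddle point and of the minima on both sides as B3LYP-D3(BJ)/def2-SVP gave them, the barrier in electronic energy above the separated molecules in the gas phase is 7.7 kcal/mol at B3LYP-D3(BJ)/def2-SVP, 19.0 kcal/mol at B3LYP/6-31G(d), 7.2 kcal/mol at B3LYP-D3(BJ)/6-31G(d), 11.8 kcal/mol at B3LYP-D3(BJ)/def2-TZVP and 15.4 kcal/mol at ωB97M-V/def2-TZVP. Pair by pair, set against B3LYP-D3(BJ)/def2-SVP, B3LYP/6-31G(d)//B3LYP-D3(BJ)/def2-SVP raises the barrier, counted from the separated molecules, by 11.3 kcal/mol; both barriers are in electronic energy in the gas phase. In the next pair, set against B3LYP-D3(BJ)/def2-SVP, B3LYP-D3(BJ)/6-31G(d)//B3LYP-D3(BJ)/def2-SVP moves the barrier, counted from the separated molecules, by 0.5 kcal/mol: the two values count as about the same; both barriers are in electronic energy in the gas phase. In a third pair, set against B3LYP-D3(BJ)/def2-SVP, B3LYP-D3(BJ)/def2-TZVP//B3LYP-D3(BJ)/def2-SVP raises the barrier, counted from the separated molecules, by 4.1 kcal/mol; both barriers are in electronic energy in the gas phase.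

There remains the destination of the step, the ring of the product. The path closes with a reaction energy that comes to -34.3 kcal/mol between the minima at the two ends of the path, in electronic energy at B3LYP-D3(BJ)/def2-SVP in the gas phase. The step yields a reaction energy that comes to -39.7 kcal/mol between the minima at the two ends of the path, in electronic energy at ωB97M-V/def2-TZVP//B3LYP-D3(BJ)/def2-SVP in the gas phase.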